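`Cl[C+]([CH:8]=[CH2:5])[C:6](Cl)=[CH2:2]`

The cation as drawn carries its formal positive charge on an unlabelled carbon that bears a chlorine atom and two unsaturated arms. One arm is a vinyl group: C8, which carries a hydrogen, is joined by a double bond to the methylene end C5. The other arm is a chlorovinyl group: C6 carries the second chlorine and is joined by a double bond to the methylene end C2. The reacting atoms C2 and C5 each hold two hydrogens; the chlorine atoms sit next door, on C6 and on the charged carbon. The step is written `Cl[C+]([CH:8]=[CH2:5])[C:6](Cl)=[CH2:2]>>ClC1=[C:6](Cl)[CH2:2][CH2:5][CH+:8]1`. As drawn, from left to right, this step is a 4 pi electrocyclic ring closure of a pentadienyl cation. C5-C2 forms. C5-C8 drops to a single bond, and C6-C2 drops to a single bond. The product `ClC1=[C:6](Cl)[CH2:2][CH2:5][CH+:8]1` contains a five-membered ring. In that product the formal charge stands on C8, and the carbon that carried it in the reactant is doubly bonded to C6.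

How high is the saddle point between these two structures? Which kind of energy is being quoted, and from which minimum is it counted? In what follows, barriers are counted from the reactant at its lowest located minimum; unless something else is named they are given in electronic energy, in the gas phase, at ωB97M-V/def2-TZVP//B3LYP-D3(BJ)/def2-SVP. For this step the calculation finds a barrier in electronic energy above the reactant at its lowest located minimum at ωB97M-V/def2-TZVP//B3LYP-D3(BJ)/def2-SVP in the gas phase that comes to 8.2 kcal/mol.

Zero-point energy is the vibrational energy that a molecule retains even in its lowest vibrational state. With this term included, the step has a barrier in electronic energy with zero-point energy above the reactant at its lowest located minimum at ωB97M-V/def2-TZVP//B3LYP-D3(BJ)/def2-SVP in the gas phase that comes to 7.9 kcal/mol. Going from electronic energy to electronic energy with zero-point energy at B3LYP-D3(BJ)/def2-SVP in the gas phase moves the barrier, counted from the reactant at its lowest located minimum, by 0.3 kcal/mol, which counts as about the same. Enthalpy is the next kind of energy, and here the step has a barrier in enthalpy above the reactant at its lowest located minimum at ωB97M-V/def2-TZVP//B3LYP-D3(BJ)/def2-SVP in the gas phase that comes to 7.3 kcal/mol. Going from electronic energy to enthalpy at B3LYP-D3(BJ)/def2-SVP in the gas phase moves the barrier, counted from the reactant at its lowest located minimum, by 0.9 kcal/mol, which counts as about the same. The harmonic treatment of free energy brings a barrier in free energy (harmonic, 1 atm) above the reactant at its lowest located minimum at ωB97M-V/def2-TZVP//B3LYP-D3(BJ)/def2-SVP in the gas phase that comes to 8.9 kcal/mol. Going from electronic energy to free energy (harmonic, 1 atm) at B3LYP-D3(BJ)/def2-SVP in the gas phase moves the barrier, counted from the reactant at its lowest located minimum, by 0.7 kcal/mol, which counts as about the same. With the low modes treated after Grimme, the step has a barrier in free energy (low modes after Grimme, 1 atm) above the reactant at its lowest located minimum at ωB97M-V/def2-TZVP//B3LYP-D3(BJ)/def2-SVP in the gas phase that comes to 8.5 kcal/mol. Going from electronic energy to free energy (low modes after Grimme, 1 atm) at B3LYP-D3(BJ)/def2-SVP in the gas phase moves the barrier, counted from the reactant at its lowest located minimum, by 0.3 kcal/mol, which counts as about the same. The standard state is the last term to vary. The harmonic treatment in the other standard state brings a barrier in free energy (harmonic, 1 M) above the reactant at its lowest located minimum at ωB97M-V/def2-TZVP//B3LYP-D3(BJ)/def2-SVP in the gas phase that comes to 8.9 kcal/mol. In that same standard state, the Grimme treatment brings a barrier in free energy (low modes after Grimme, 1 M) above the reactant at its lowest located minimum at ωB97M-V/def2-TZVP//B3LYP-D3(BJ)/def2-SVP in the gas phase that comes to 8.5 kcal/mol.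

From where is the count taken? Each barrier so far starts from the reactant at its lowest located minimum. The path of this step has a minimum of its own at the reactant end. The step also has a barrier in electronic energy above the minimum at the reactant end of the path at ωB97M-V/def2-TZVP//B3LYP-D3(BJ)/def2-SVP in the gas phase that comes to 6.5 kcal/mol.

Where does the step lead? The step shows a reaction energy in electronic energy between the minima at the two ends of the path at B3LYP-D3(BJ)/def2-SVP in the gas phase that comes to -26.7 kcal/mol. The step has a reaction energy in electronic energy between the minima at the two ends of the path at ωB97M-V/def2-TZVP//B3LYP-D3(BJ)/def2-SVP in the gas phase that comes to -30.0 kcal/mol.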